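In `COC(=O)[C:5]#[N+:6][S-:8].C[C:1](C)=[CH:3]C=O>>COC(=O)[C:5]1=[N:6][S:8][C:1](C)(C)[C@@H:3]1C=O`, an ester group sits on C5, which is triple-bonded to N6, and N6 carries S8; N6 bears a formal positive charge and S8 a formal negative one. In the second reactant, two methyl groups sit on C1 and an aldehyde group sits on C3, with C1 and C3 joined by a double bond. C5-C3 and S8-C1 form as new bonds, C5-N6 drops to a double bond, and C3-C1 drops to a single bond. The product carries a five-membered ring, with the ester group and the aldehyde group on neighbouring ring carbons. As drawn, from left to right, this step is a 1,3-dipolar cycloaddition of a nitrile sulfide to an alkene.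

How high is the barrier of this step, and which of the numbers that belong to one saddle point does the word mean? Unless something else is named, an energy here is an electronic energy at ωB97M-V/def2-TZVP on geometries from B3LYP-D3(BJ)/def2-SVP in the gas phase, and a barrier is counted from the separated molecules. On that convention, the step has a 7.8 kcal/mol barrier in electronic energy above the separated molecules at ωB97M-V/def2-TZVP//B3LYP-D3(BJ)/def2-SVP in the gas phase.

What happens when the vibrations of the molecules enter the count? The next kind of energy gives an 8.6 kcal/mol barrier in electronic energy with zero-point energy above the separated molecules at ωB97M-V/def2-TZVP//B3LYP-D3(BJ)/def2-SVP in the gas phase. One step on in the sequence comes an 8.2 kcal/mol barrier in enthalpy above the separated molecules at ωB97M-V/def2-TZVP//B3LYP-D3(BJ)/def2-SVP in the gas phase. The saddle point then shows a 21.6 kcal/mol barrier in free energy (harmonic, 1 atm) above the separated molecules at ωB97M-V/def2-TZVP//B3LYP-D3(BJ)/def2-SVP in the gas phase. Going from electronic energy to free energy (harmonic, 1 atm) at B3LYP-D3(BJ)/def2-SVP in the gas phase raises the barrier, counted from the separated molecules, by 13.8 kcal/mol. A different treatment of the low modes brings a 22.4 kcal/mol barrier in free energy (low modes after Grimme, 1 atm) above the separated molecules at ωB97M-V/def2-TZVP//B3LYP-D3(BJ)/def2-SVP in the gas phase. The standard state of a free energy is the reference condition for dissolved species, a fixed concentration of each in place of a fixed gas pressure. With that reference, the harmonic treatment gives a 19.7 kcal/mol barrier in free energy (harmonic, 1 M) above the separated molecules at ωB97M-V/def2-TZVP//B3LYP-D3(BJ)/def2-SVP in the gas phase. The treatment of the low modes used above gives a 20.5 kcal/mol barrier in free energy (low modes after Grimme, 1 M) above the separated molecules at ωB97M-V/def2-TZVP//B3LYP-D3(BJ)/def2-SVP in the gas phase.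

What does the choice of level do while the geometries stay fixed? On the geometries optimised at B3LYP-D3(BJ)/def2-SVP, the saddle point's and those of the minima on both sides, the barrier in electronic energy above the separated molecules in the gas phase comes to 3.4 kcal/mol at B3LYP-D3(BJ)/def2-SVP, 14.2 kcal/mol at B3LYP/6-31G(d), 6.5 kcal/mol at B3LYP-D3(BJ)/def2-TZVP, 9.2 kcal/mol at ωB97X-D/6-311+G(d,p) and 7.8 kcal/mol at ωB97M-V/def2-TZVP. Each of these can be placed beside the level of the geometry itself. Set against B3LYP-D3(BJ)/def2-SVP, B3LYP/6-31G(d)//B3LYP-D3(BJ)/def2-SVP raises the barrier, counted from the separated molecules, by 10.8 kcal/mol, both in electronic energy in the gas phase. In the same comparison, set against B3LYP-D3(BJ)/def2-SVP, B3LYP-D3(BJ)/def2-TZVP//B3LYP-D3(BJ)/def2-SVP raises the barrier, counted from the separated molecules, by 3.0 kcal/mol, both in electronic energy in the gas phase. Likewise, set against B3LYP-D3(BJ)/def2-SVP, ωB97X-D/6-311+G(d,p)//B3LYP-D3(BJ)/def2-SVP raises the barrier, counted from the separated molecules, by 5.7 kcal/mol, both in electronic energy in the gas phase.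

Where does the step lead? The step shows a reaction energy in electronic energy between the minima at the two ends of the path at B3LYP-D3(BJ)/def2-SVP in the gas phase that comes to -28.3 kcal/mol. The step has a reaction energy in electronic energy between the minima at the two ends of the path at ωB97M-V/def2-TZVP//B3LYP-D3(BJ)/def2-SVP in the gas phase that comes to -40.4 kcal/mol.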